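Question: for the addition of `CN(O)C(=O)O` to `C/C=C\C`, how high is the barrier, how long are the changing bonds at the saddle point, and where does the saddle point lie between the two sides?

The forecaster could see the drawn structures, the list of bonds that change, and what was asked; it could see nothing of the calculation. The labelled reaction is `C/[CH:3]=[CH:8]\C.C[N:7](O)[C:4](=O)O>>C[C@H:3]([C@H:8](C)[C:4](=O)O)[N:7](C)O`. In the reactants, N7 is bonded to C4, the carboxyl carbon, and N7 also carries a methyl group and a hydroxyl group. C3 and C8 are the two carbons of the double bond, each with one methyl group. In the product `C[C@H:8]([C:4](=O)O)[C@@H:3](C)[N:7](C)O`, C4-C8 forms, N7-C3 forms and N7-C4 breaks, while C8-C3 drops to a single bond. The four reacting atoms form a ring of four atoms at the transition state.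

The forecaster reasoned that a four-centre insertion of a sigma bond into a pi bond has unfavourable orbital overlap. It reasoned that an alkene carrying only two methyl groups offers hardly any polarisation to help. The forecaster argued that the amide-type conjugation of N7-C4 would have to be given up, and that this would add to the cost. As help it expected only the lone pair on nitrogen, the acyl-type electrophile at C4 and a weakening of the carbamate conjugation by the hydroxyl group. The barrier was therefore expected to be very high.

For the geometry, the forecaster thought that N7-C4 would be substantially stretched. Its argument was that the tight four-membered arrangement should demand considerable cleavage before the new bonding pays back. C4-C8 was expected to be partially made, with the acyl carbon migrating in an acylium-like manner. The forecaster judged that the breaking and forming bonds would each stand near the middle of their change. It also judged that the heat released would count for little beside the barrier, and it concluded that the transition state would be central.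

The RGD1 data set gives the saddle point and the energies: electronic energies at B3LYP-D3/TZVP in the gas phase, each side as the set optimised it, each molecule on its own. Ours, on the set's geometries, are the bond orders (Wiberg, IAO basis) and the IAO charges, at B3LYP-D3(BJ)/def2-SVP. The set assigned the saddle point to this reaction with a trained classifier, and it reports no path followed from it at a DFT level.

The geometry comes before the energies. For the new carbon-carbon bond, the optimised saddle point has C4-C8 at 1.93 Å at the transition state. On this distance, the forecast of 2.00 Å for C4-C8 came out 0.07 Å too long, which counts as a hit. The bond that breaks appears there as N7-C4 at 1.56 Å. The forecast of 2.00 Å for N7-C4 came out 0.44 Å too long. The remaining new bond, from nitrogen to the alkene carbon, shows N7-C3 at 2.14 Å.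

The bond orders describe the same picture in another measure. The two forming bonds have a bond order of 0.46 for C4-C8 and a bond order of 0.33 for N7-C3. The breaking bond keeps a bond order of 0.80 for N7-C4, and the alkene bond has a bond order of 1.32 for C8-C3. Set against each bond's whole change between reactant and product, C4-C8 stands at 48% of its change in bond order, and N7-C3 stands at 33% of its change in bond order. For the breaking bond, N7-C4 stands at 34% of its change in bond order. In the mean, on average the three forming and breaking bonds stand at 39% of their change in bond order. As to where the saddle point lies, the blind forecast that the transition state would be central does not hold: the saddle point is early.

Now the energies. The computed balance between the two sides is a reaction energy that comes to -16.2 kcal/mol. For the back reaction the calculation gives a reverse barrier above the product that comes to 60.7 kcal/mol. In the forward direction the saddle point stands at a barrier above the separate reactants that comes to 44.4 kcal/mol. Concerning this height, the blind forecast of 70.0 kcal/mol for the barrier came out 25.6 kcal/mol too high.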